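`CN1[CH2:4][C:2](c2ccc(C#N)cc2)=[C:3](C)[CH2:1]1>>Cn1[cH:4][c:2](-c2ccc(C#N)cc2)[c:3](C)[cH:1]1.[H][H]`

`CC(C)[C:2]1=[C:3](C)[CH2:1]N(C)[CH2:4]1>>CC(C)[c:2]1[c:3](C)[cH:1]n(C)[cH:4]1.[H][H]`

The pair shown is made of two reactions of a single class: from left to right as drawn, a loss of dihydrogen from a five-membered ring (a 1,4-elimination across the ring) each time.

The two reactions differ in one group, the substituent on C2: a 4-cyanophenyl group in the 4-cyanophenyl member and an isopropyl group in the isopropyl member. The left-hand side of each reaction holds one molecule, a five-membered ring built from a nitrogen atom and the four carbons C1, C2, C3 and C4. The ring nitrogen carries a methyl group and is bonded to C1 and C4, two methylene carbons. A double bond joins C2 and C3, and C3 carries a methyl group. The right-hand side holds two molecules: dihydrogen and a five-membered ring in which C1 and C4 each carry one hydrogen. In both members, the H4-H1 bond forms, and the H4-C4 and C1-H1 bonds break. In the ring as drawn, C2-C3 drops to a single bond, and C4-C2 and C3-C1 each rise to a double bond. On both sides the changed group is bonded to C2, an atom of C4-C2 and C2-C3. C2 is next to C4, the carbon of the broken H4-C4 bond, and is separated from C1 by C3. In the 4-cyanophenyl group, a phenyl ring carbon is bonded to C2, and the cyano group stands at the para position of that phenyl ring. In the isopropyl group, the central carbon is bonded to C2.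

Only the level changes; the reaction energies stay electronic and in the gas phase; for both members the reaction energy is taken between the separate, relaxed molecules of the two sides, right-hand side less left-hand side; the structures of reactants and products were optimised once, at B3LYP-D3(BJ)/def2-SVP, and both levels use them; lower means more negative or less positive, and a lower member is named only where the two differ by more than 1.0 kcal/mol. At B3LYP-D3(BJ)/def2-SVP the reaction energy of the 4-cyanophenyl member is 5.3 kcal/mol and that of the isopropyl member 6.8 kcal/mol; the difference comes to 1.5 kcal/mol, and the lower value belongs to the 4-cyanophenyl member. Taken at B3LYP-D3(BJ)/def2-TZVP, the reaction energy is 4.3 kcal/mol in the 4-cyanophenyl member's case and 5.8 kcal/mol in the isopropyl member's: a difference of 1.5 kcal/mol, and the 4-cyanophenyl member lies lower. The difference, the isopropyl member's reaction energy less the 4-cyanophenyl member's, is itself a reaction energy: that of a formal exchange, the isopropyl member's reaction run forwards and the 4-cyanophenyl member's run backwards. The step from B3LYP-D3(BJ)/def2-SVP to B3LYP-D3(BJ)/def2-TZVP changes the reaction energy of the 4-cyanophenyl member by -1.0 kcal/mol and that of the isopropyl member by -1.0 kcal/mol: the difference stays at +1.5 kcal/mol, the same to the tenth. For this class the count runs over 213 pairs, which draw on 178 reactions: this change of level shifts a reaction energy by 1.0 kcal/mol and the difference within a pair by 0.1 kcal/mol, median sizes; in eight pairs out of ten the difference changes by at most 0.2 kcal/mol; of 88 pairs with a lower member at B3LYP-D3(BJ)/def2-SVP, that member is still the lower at B3LYP-D3(BJ)/def2-TZVP in 85, the other one in none, and the call is too close in 3; this pair was itself counted. On a further pair from this class, carry the difference at B3LYP-D3(BJ)/def2-SVP over unchanged; eight times out of ten the difference at B3LYP-D3(BJ)/def2-TZVP lies within 0.2 kcal/mol of that; of the 88 ranked pairs the ranking survives in 85; one reaction energy alone shifts by 1.0 kcal/mol in the median, at least double the 0.1 kcal/mol of a difference; the counts compare one setting with the other and give no verdict on either level. The rule holds exactly here: the difference is the same to the tenth at both settings; the ranking is the same both times: the 4-cyanophenyl member lies lower at B3LYP-D3(BJ)/def2-SVP and at B3LYP-D3(BJ)/def2-TZVP.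

How often such an estimate holds was counted on some computed cases of the class; for further cases it may hold less often.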